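`[BH3-:9][NH3+:8].C[C:3](CC1OCCO1)=[O:6]`

Which of H8-N8, B9-H9, H8-O6 and H9-C3 have to be made and which broken in `[BH3-:9][NH3+:8].C[C:3](CC1OCCO1)=[O:6]>>[BH2:9][NH2:8].C[C@@H:3](CC1OCCO1)[OH:6]`? The step drawn here, read from left to right, is a transfer of two hydrogens from an amine borane to a carbonyl group.

H8-O6 and H9-C3 have to be made, H8-N8 and B9-H9 have to be broken, and C3-O6 drops to a single bond. The molecule that gives up the hydrogens is `[BH3-:9][NH3+:8]`, ammonia borane. B9 and N8 are joined by a single bond; B9 bears three hydrogens and a formal negative charge, and N8 bears three hydrogens and a formal positive charge. Of these hydrogens, H9 stands on B9 and H8 on N8. The other molecule is `C[C:3](=[O:6])CC1OCCO1`, a ketone. Its carbonyl carbon C3 has a double bond to O6, a methyl group and a methylene group. That methylene group links C3 to a five-membered dioxolane ring, at the ring carbon that stands between the two ring oxygens. H9 passes from B9 to C3 and H8 from N8 to O6: the two hydrogens leave neighbouring atoms and arrive on neighbouring atoms. The dioxolane ring, the methyl group and the methylene group hold none of the bonds that change. New in `C[C@H:3]([OH:6])CC1OCCO1`, a secondary alcohol, are the former H9 on C3 and the former H8 on O6, and C3 is drawn there with one configuration. The other product, `[BH2:9][NH2:8]`, is neutral as drawn, with two hydrogens left on B9 and two on N8.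

Electronic energies in the gas phase, barriers from the complex of the two partners; both levels on geometries from B3LYP-D3(BJ)/def2-SVP. Counted from the separated molecules this step's barrier at B3LYP-D3(BJ)/def2-SVP is 0.8 kcal/mol: the two first bind to a complex 14.2 kcal/mol below them, and it is from that complex that the climb to the saddle point starts; so the barriers here count from it. Keep basis-set superposition in mind: with a double-zeta basis, partners that sit close use each other's basis functions, so the complex and the saddle point both come out a few kcal/mol too low relative to the separated molecules. This step's barrier reads 15.0 kcal/mol at B3LYP-D3(BJ)/def2-SVP and 15.8 kcal/mol at B3LYP-D3(BJ)/def2-TZVP, a move by +0.8 kcal/mol. Eight of ten of the 155 steps of its class computed alike show a move between +0.7 kcal/mol and +1.9 kcal/mol, with a median of +1.4 kcal/mol: this step lies inside that span. The barrier at B3LYP-D3(BJ)/def2-SVP with the class's median added came within 0.7 kcal/mol of the barrier at B3LYP-D3(BJ)/def2-TZVP in eight of ten or more of these steps: allow for as much on a next step of the class. This step's own sum, 16.4 kcal/mol, misses its barrier at B3LYP-D3(BJ)/def2-TZVP by 0.6 kcal/mol: within the allowance; with nothing added the two barriers lie 0.8 kcal/mol apart; this step is one of the 155 steps counted.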